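How high is the barrier of the step `C[C:2](=[CH2:3])[C-:7](c1ccc(Br)cc1)[N+:9](C)=[CH2:8]>>C[C:2]1=[C:7](c2ccc(Br)cc2)[N:9](C)[CH2:8][CH2:3]1`, and how far does that number differ from level to level?

On the left, C7 carries the bromophenyl group and a formal negative charge, and it is bonded to both C2 and N9. C2 bears a methyl group and is double-bonded to the methylene end C3. N9 bears a methyl group and a formal positive charge, and it is double-bonded to the methylene end C8. The open chain therefore runs from C3 through C2, C7 and N9 to C8, with an unsubstituted methylene carbon at each terminus. On the right, a five-membered ring holds C2, C7, N9, C8 and C3, and the formal charges are gone. The new bond is C8-C3. As drawn, C2-C3 drops to a single bond, C7-C2 rises to a double bond and N9-C8 drops to a single bond.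

As drawn, from left to right, this step is a 1,5-electrocyclisation of a C-vinyl azomethine ylide.

The saddle point and the minima on both sides were optimised at B3LYP-D3(BJ)/def2-SVP, and each other level is a single point on those structures. How high does the saddle point lie above the reactant, what is the reaction energy, and how far do these numbers differ at the two other levels?

The setting, unless another is named: electronic energy, B3LYP-D3(BJ)/def2-SVP, the gas phase, with a barrier measured from the reactant at its lowest located minimum.

For this step the calculation finds an 11.1 kcal/mol barrier at B3LYP-D3(BJ)/def2-SVP in the gas phase, in electronic energy, above the reactant at its lowest located minimum. The ring product comes with a -43.7 kcal/mol reaction energy at B3LYP-D3(BJ)/def2-SVP in the gas phase, in electronic energy, between the reactant and the product, each at its lowest located minimum.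

Next comes B3LYP/def2-SVP, the same basis set with the dispersion term left out. Here the step has an 11.1 kcal/mol barrier at B3LYP/def2-SVP//B3LYP-D3(BJ)/def2-SVP in the gas phase, in electronic energy, above the reactant at its lowest located minimum. The same structures give a -44.7 kcal/mol reaction energy at B3LYP/def2-SVP//B3LYP-D3(BJ)/def2-SVP in the gas phase, in electronic energy, between the reactant and the product, each at its lowest located minimum. What does the dispersion term itself contribute to the barrier? At B3LYP-D3(BJ)/def2-SVP, in electronic energy, the D3(BJ) dispersion term moves the barrier, counted from the reactant at its lowest located minimum, by 0.0 kcal/mol: the two values count as about the same.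

The remaining level, PBE0-D3(BJ)/def2-TZVP, has another functional and another basis set. The saddle point now stands at a 10.6 kcal/mol barrier at PBE0-D3(BJ)/def2-TZVP//B3LYP-D3(BJ)/def2-SVP in the gas phase, in electronic energy, above the reactant at its lowest located minimum. For the ring product the computed value is a -47.6 kcal/mol reaction energy at PBE0-D3(BJ)/def2-TZVP//B3LYP-D3(BJ)/def2-SVP in the gas phase, in electronic energy, between the reactant and the product, each at its lowest located minimum. Set against the level of the geometry, from B3LYP-D3(BJ)/def2-SVP to PBE0-D3(BJ)/def2-TZVP//B3LYP-D3(BJ)/def2-SVP the barrier, counted from the reactant at its lowest located minimum, moves by 0.5 kcal/mol: the two values count as about the same; both barriers are in electronic energy in the gas phase.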